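I start from the reaction as drawn: `N#C[C:4]([CH:9]=[CH2:8])=[CH2:1].C1CC1[CH:6]=[O:2]>>N#C[C:4]1=[CH:9][CH2:8][C@H:6](C2CC2)[O:2][CH2:1]1`. Which of the labelled carbon atoms of the diene unit changes its charge the most on the way to the saddle point?

I look at the two molecules. One is a butadiene chain with a cyano group on an inner carbon. The other is an aldehyde whose carbonyl carbon carries a cyclopropyl ring. To fix the names, partner A is `[CH2:8]=[CH:9][C:4](=[CH2:1])C#N`, which bears C1, C4, C8 and C9, and partner B is `[O:2]=[CH:6]C1CC1`, which bears O2 and C6. The product is a ring of six atoms, one of them oxygen, with the cyano group on a ring double bond. Two bonds form: C8-C6 forms and C1-O2 forms. The reacting atoms make a ring of six atoms in the endo transition state. I note where the path begins: at the reactant end of the path the two partners lie side by side in one complex.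

Atom by atom, the IAO charge, at B3LYP-D3(BJ)/def2-SVP, in e at the reactant end of the path, then at the transition state, then at the product end: C8 -0.27, -0.30, -0.26; C9 -0.13, -0.08, -0.10; C4 -0.04, -0.10, -0.07; C1 -0.22, -0.10, -0.03; C6 0.27, 0.19, 0.10; O2 -0.40, -0.41, -0.39.

C1 is the methylene end next to C4, the carbon that carries the cyano group, and it is the carbon that bonds to the carbonyl oxygen O2. The calculation finds that among the labelled atoms C1 has become more positive by 0.12 e on the way to the transition state, more than any other. I ask how the change on the six ring atoms is spread along the path, and about half of the shift in charge on the labelled atoms is done by the transition state.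

Reactant end of the path, transition state, product end: in that order, the Wiberg orders (IAO basis, at B3LYP-D3(BJ)/def2-SVP) of the bonds that change: C8-C6 0.00, 0.40, 0.98; C1-O2 0.01, 0.45, 0.99; C9-C4 1.06, 1.34, 1.79; C8-C9 1.91, 1.46, 1.04; C4-C1 1.78, 1.35, 0.98; C6-O2 1.86, 1.41, 0.94.

I turn to the two new bonds, one from the unsubstituted methylene end C8 to the carbonyl carbon C6, the other from C1 to O2. For this pair, the synchronicity at the transition state is 0.95: it is counted only over the bonds that form or break (C8-C6 and C1-O2), not over those that only change their order, and 1 would mean that all of them have gone through the same share of their change in bond order.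

Both molecules must bend at their double bonds to meet in the ring. The diene chain has four reacting carbons, the carbonyl group two reacting atoms. In the computed split, to reach its shape at the transition state partner A needs 26.9 kcal/mol of electronic energy and partner B 13.4 kcal/mol at B3LYP-D3(BJ)/def2-SVP in the gas phase: the larger part of the distortion is partner A's. Against this cost stands an electronic interaction energy of -18.3 kcal/mol between the two distorted partners at the transition state at B3LYP-D3(BJ)/def2-SVP in the gas phase.

I close with the climb over the ring of C1, C4, C9, C8, C6 and O2, for which the calculation gives a barrier of 26.9 kcal/mol in electronic energy above the separated molecules at ωB97M-V/def2-TZVP//B3LYP-D3(BJ)/def2-SVP in the gas phase.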